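Which bonds have to be made and broken in `C[Se@@:2](=[O:3])[CH2:5][CH2:7]C(F)(F)F>>C[Se:2][OH:3].FC(F)(F)[CH:7]=[CH2:5]`?

The step drawn here, read from left to right, is a selenoxide syn elimination.

One bond has to be made: H7-O3, between a hydrogen that starts on carbon and the oxygen that starts on selenium. Two bonds have to be broken: H7-C7 and C5-Se2. Two further bonds change their order as drawn: C7-C5 rises to a double bond, and Se2-O3 drops to a single bond.

Now take the reactant, `C[Se@@:2](=[O:3])[CH2:5][CH2:7]C(F)(F)F`, one atom at a time. Se2 is drawn as a stereocentre and carries three groups: a methyl group, the oxygen O3 on a double bond, and the methylene carbon C5. C5 is joined to C7, a second methylene carbon. C7 carries the trifluoromethyl group and two hydrogens, and H7 is one of those two. Follow the chain from O3 through Se2 and C5 to C7, and you reach the carbon that holds H7. No bond of the methyl group or of the trifluoromethyl group changes, and no formal charge is drawn on either side of the reaction.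

At the saddle point the reacting atoms H7, O3, Se2, C5 and C7 form a ring of five atoms.

One molecule gives two. In `C[Se:2][OH:3]`, O3 now bears the former H7 and stands on a single bond to Se2, which still bears its methyl group. In `FC(F)(F)[CH:7]=[CH2:5]`, C5 and C7 share the new double bond: C5 bears two hydrogens, and C7 bears one hydrogen and the trifluoromethyl group.

Counted from the reactant at its lowest located minimum: electronic energies, gas phase, geometries from B3LYP-D3(BJ)/def2-SVP throughout.

At B3LYP-D3(BJ)/def2-SVP this step's barrier is 15.7 kcal/mol, at B3LYP-D3(BJ)/def2-TZVP 18.5 kcal/mol: a move by +2.8 kcal/mol.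

The 57 steps of its class computed alike show +2.6 kcal/mol in the median for that change, eight of ten between +1.7 kcal/mol and +3.2 kcal/mol: this step lies inside that span.

Add the class's median to a barrier at B3LYP-D3(BJ)/def2-SVP: in eight of ten or more of these steps the sum lay within 0.9 kcal/mol of the barrier at B3LYP-D3(BJ)/def2-TZVP; on a next step of the class allow for as much.

On this step itself 15.7 kcal/mol with the median added gives 18.3 kcal/mol, 0.2 kcal/mol from the 18.5 kcal/mol at B3LYP-D3(BJ)/def2-TZVP: within that allowance; taken as it is, the barrier at B3LYP-D3(BJ)/def2-SVP misses that at B3LYP-D3(BJ)/def2-TZVP by 2.8 kcal/mol; this step is one of the 57 steps counted.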